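At the reactant end of this path the two partners stand as drawn, and the reaction under discussion is `[H]/N=[C:8](/C)[NH2:5].N[N:2]=[O:7]>>[H]/N=[C:8](/C)[O:7][N:2](N)[NH2:5]`. In `[H]/N=[C:8](/C)[NH2:5]`, C8 carries a methyl group, a doubly bonded imine nitrogen with its hydrogen, and the amino nitrogen N5. In `N[N:2]=[O:7]`, N2 carries an amino group and a double bond to O7. The product side of the scheme arranges these atoms differently. There C8 keeps its methyl group and its imine nitrogen, and O7 stands where N5 stood. N2 holds three single bonds: to its original amino group, to O7 and to N5. Reading the two sides against each other, two bonds form, N5-N2 and C8-O7; one bond, C8-N5, breaks; and N2-O7 drops to a single bond. At the transition state of this step the reacting atoms N5, N2, O7 and C8 form a ring of four atoms.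

Several matters are open at this stage. How high does the transition state stand above the partners? Where on the path does it lie? Does the path pass through an intermediate on the way? At what point of the path is each of the three bonds N5-N2, C8-O7 and C8-N5 half changed? And how do the two bonds at C8 compare at the transition state?

Two conventions govern the discussion. Unless something else is named, an energy here is an electronic energy at B3LYP-D3(BJ)/def2-SVP in the gas phase, and a barrier is counted from the complex of the two partners. Throughout, the bond orders are of Wiberg's kind, in the IAO basis.

The atoms to look at are three pairs: N5 with N2 and C8 with O7, which share no bond in the drawn reactants, and C8 with N5, which do. 1% into the stretch of the path in which the bonds change, the electronic energy at B3LYP-D3(BJ)/def2-SVP in the gas phase stands at 31.7 kcal/mol above the complex of the two partners; N5-N2 is 2.19 Å long (bond order 0.08), C8-O7 is 2.17 Å long (0.06), C8-N5 is 1.42 Å long (1.08).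

The next place to look is the top of the path, the saddle point with its ring of four atoms. The saddle point carries a barrier of 82.6 kcal/mol in electronic energy above the complex of the two partners at B3LYP-D3(BJ)/def2-SVP in the gas phase. Beside it stands a barrier of 81.7 kcal/mol in electronic energy above the complex of the two partners at ωB97M-V/def2-TZVP//B3LYP-D3(BJ)/def2-SVP in the gas phase.

How that saddle point sits on the path is the next matter. The transition state comes at 52% of the stretch of the path in which the bonds change, and judged by how far the bond changes have come, the transition state is central. As for intermediates, the path runs in one stage.

Each of the three bonds has its own midpoint on the stretch. N5-N2 is half changed at 42% of the stretch of the path in which the bonds change, C8-O7 is half changed at 51% of that stretch, and C8-N5 is half changed at 54% of that stretch. The two bonds at C8 are the pair to compare at the saddle point itself. At the transition state, C8-O7 and C8-N5 are about equally far along.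

Beyond the saddle point, the same three pairs of atoms are the ones to read once more, at the last point of the stretch. 99% into the stretch of the path in which the bonds change, the electronic energy at B3LYP-D3(BJ)/def2-SVP in the gas phase stands at 49.1 kcal/mol above the complex of the two partners; N5-N2 is 1.41 Å long (bond order 1.03), C8-O7 is 1.43 Å long (0.92), C8-N5 is 2.19 Å long (0.08). The point at 99% of that stretch is not the path's end: its energy stands 17.7 kcal/mol above the minimum at the product end of the path. For the whole step the calculation gives a reaction energy in electronic energy between the minima at the two ends of the path at B3LYP-D3(BJ)/def2-SVP in the gas phase that comes to 31.4 kcal/mol.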